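`C[BH-:8](C)[N+:9](C1CCC1)=[CH2:1]>>C[B:8](C)[N:9](C1CCC1)[CH3:1]`

`CC(=O)OC[N+:9]([BH-:8](C)C)=[CH2:1]>>CC(=O)OC[N:9]([B:8](C)C)[CH3:1]`

Read from left to right, both reactions drawn here are of one class: each is a hydride shift from boron to carbon in the Lewis adduct of a borane and an imine.

The single change between the two structures is the group on N9: the cyclobutyl member carries a cyclobutyl group there, the acetoxymethyl member an acetoxymethyl group. The cyclobutyl group is a saturated ring of four carbon atoms, joined to nitrogen through one ring carbon. The acetoxymethyl group is a methylene carbon bonded to nitrogen and to the single-bonded oxygen of an acetate ester. All else is the same in the two reactants: the methylene carbon C1 is doubly bonded to N9, and N9 is bonded to B8, which holds two methyl groups and the hydrogen H8. As drawn, N9 bears a formal positive charge and B8 a formal negative charge. In both reactions the H8-C1 bond forms, the B8-H8 bond breaks, and C1-N9 drops to a single bond. The changed group stands on N9, next to both C1 and B8, the two atoms between which H8 passes; N9 keeps its three neighbours. Each product is a neutral aminoborane: C1 is now a methyl group on N9, B8 has three neighbours, namely two methyl groups and N9, and the cyclobutyl or acetoxymethyl group remains on N9 unaltered.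

The geometries come from B3LYP-D3(BJ)/def2-SVP for both kinds of energy, the harmonic frequencies from the same level; the numbers compared are barriers at B3LYP-D3(BJ)/def2-SVP in the gas phase; two barriers that lie 1.0 kcal/mol or less apart count as too close to call; the zero of both barriers is the reactant at its lowest located minimum; a free energy here means 298.15 K and an ideal gas at 1 atm for every molecule. In electronic energy one finds a barrier of 27.5 kcal/mol for the cyclobutyl member and of 25.4 kcal/mol for the acetoxymethyl member; the acetoxymethyl member's is the lower by 2.1 kcal/mol. In free energy the calculation gives 26.4 kcal/mol for the cyclobutyl member and 25.6 kcal/mol for the acetoxymethyl member; the gap, 0.8 kcal/mol, is too close to call. Between electronic energy and free energy the two barriers move by -1.1 kcal/mol (the cyclobutyl member) and +0.2 kcal/mol (the acetoxymethyl member); taken as the acetoxymethyl member's barrier less the cyclobutyl member's, the gap is -2.1 kcal/mol in electronic energy and -0.8 kcal/mol in free energy, a move of 1.3 kcal/mol. Taking the counted pairs of the class together, 115 pairs of 80 reactions, 0.7 kcal/mol is the median size of a barrier's move and 0.6 kcal/mol that of a gap's; eight of ten gaps move by 1.3 kcal/mol or less; of the 75 pairs whose gap is called in electronic energy, the order is kept in free energy by 66, turned round by none and too close to call for 9; the count holds this pair too. With a further pair of the class in view, the gap in free energy is estimated as the gap in electronic energy, plus or minus 1.3 kcal/mol in eight cases of ten; the barriers themselves move somewhat further: 0.7 kcal/mol in the median against 0.6 kcal/mol, less than twice as far; how true the harmonic treatment is lies outside these numbers. Here the gap moves by 1.3 kcal/mol and so lies within the 1.3 kcal/mol that eight of ten keep; the order of the two is called in electronic energy and too close to call in free energy.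

How often such an estimate holds was counted on some computed cases of the class; for further cases it may hold less often.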